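Question: which bonds change in the step that joins a chlorinated ketene to an aldehyde, and how far, and which way, is the barrier of that step corrected?

Read off the drawn reaction `O=[C:9]=[CH:8]Cl.c1ccc(CC[CH:5]=[O:1])cc1>>O=[C:9]1[C@H:8](Cl)[C@@H:5](CCc2ccccc2)[O:1]1`, C8 bears a chlorine and one hydrogen and is doubly bonded to C9, and C9 is doubly bonded to an oxygen that carries no label. C5 bears one hydrogen and a chain of two methylene groups that ends in a phenyl ring, and it is doubly bonded to O1. The step drawn here, read from left to right, is a [2+2] cycloaddition of a ketene with a carbonyl compound to a beta-lactone.

The ketene `O=[C:9]=[CH:8]Cl` has its two double bonds meeting at C9, which bears no hydrogen and no other substituent. The carbonyl compound `[O:1]=[CH:5]CCc1ccccc1` is an aldehyde: C5 is its carbonyl carbon, at the end of the chain, and O1 is its carbonyl oxygen. The phenyl ring stands two methylene groups away from C5, and none of its bonds changes.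

Two bonds form. C8-C5 is the new carbon-carbon bond, between the chlorine-bearing carbon of the ketene and the carbonyl carbon of the aldehyde. C9-O1 is the new carbon-oxygen bond, between the central carbon of the ketene and the carbonyl oxygen of the aldehyde. No bond breaks as drawn. C8-C9 drops to a single bond, and C5-O1 drops to a single bond. The unlabelled oxygen keeps its double bond to C9.

The product `O=[C:9]1[O:1][C@H:5](CCc2ccccc2)[C@H:8]1Cl` holds a new four-membered ring of three carbons and one oxygen, with a ring carbonyl at C9, the chlorine on C8 and the phenyl-bearing chain on C5; C8 and C5 are each drawn as a stereocentre.

In this class two molecules meet at the saddle point; level, geometries and harmonic frequencies: B3LYP-D3(BJ)/def2-SVP, gas phase; both barriers count from the separated molecules.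

Vibrations keep half a quantum each even at absolute zero: the zero-point energy; its change on the way to the saddle point goes into the barrier.

This reaction's barrier: 10.4 kcal/mol in electronic energy, 12.2 kcal/mol with zero-point energy; the correction is +1.8 kcal/mol.

380 reactions counted for the class: a median correction of +1.6 kcal/mol, four in five between +1.2 kcal/mol and +1.9 kcal/mol.

What to try on a further reaction of the class: add 1.6 kcal/mol, allow a margin of 0.4 kcal/mol; at least four cases in five stayed inside that.

For this reaction the sum is 12.0 kcal/mol, the computed barrier 12.2 kcal/mol: a gap of 0.2 kcal/mol, inside the margin.

How often such an estimate holds was counted on some computed cases of the class; for further cases it may hold less often.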